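Start from the drawings: `C[C:9](O)([C-:3]=[NH2+:6])[CH2:7]C#N>>C/[C:9](O)=[C:3](/[NH2:6])[CH2:7]C#N` is the first reaction and `[H]/N=C(NC[CH2:5][OH:2])/[N:8]=[N:1]/[H]>>[H]/N=C(\NC[CH:5]=[O:2])[NH:8][NH2:1]` is the second reaction.

The first reaction starts from one small open-chain molecule, `C[C:9](O)([C-:3]=[NH2+:6])[CH2:7]C#N`. The hub of it is C9, a carbon with four different neighbours: a methyl group, a hydroxyl group, the methylene carbon C7 and the carbon C3. C7 carries a cyano group. C3 is drawn with a negative formal charge and a double bond to N6, and N6 is drawn with two hydrogens and a positive formal charge. C3 has just two neighbours, C9 and N6. What changes is a shift of the cyanomethyl group from one carbon to its neighbour. C7-C9 breaks and C7-C3 forms, and the methylene carbon keeps its two hydrogens and its cyano group throughout. C9-C3 rises to a double bond, and C3-N6 drops to a single bond. The formal charges on C3 and N6 are gone in the product, `C/[C:9](O)=[C:3](/[NH2:6])[CH2:7]C#N`. What is there at the end is an enol that is also an enamine: a carbon-carbon double bond with the hydroxyl and methyl groups on C9 and the amino and cyanomethyl groups on C3. At the saddle point C7, C9 and C3 form a ring of three, and N6 lies outside it. All eight bonds to hydrogen stay where they are: three on the methyl group, one on the hydroxyl group, two on N6 and two on C7. What does the shift of the cyanomethyl group cost? Each barrier is counted from the minimum at the reactant end of the path; all stand at ωB97M-V/def2-TZVP on geometries from B3LYP-D3(BJ)/def2-SVP in the gas phase. Temperature 298.15 K; zero-point and thermal terms from a frequency calculation at B3LYP-D3(BJ)/def2-SVP. The first reaction's barrier in kcal/mol: electronic energy 38.2; with zero-point energy 36.1; enthalpy 36.2; free energy (harmonic, 1 atm) 36.0; free energy (low modes after Grimme, 1 M) 36.1.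

The second reaction also starts from one open-chain molecule, `[H]/N=C(NC[CH2:5][OH:2])/[N:8]=[N:1]/[H]`. One end is a primary alcohol: C5 bears the hydrogen H5 and the oxygen O2, and O2 bears H2. A methylene group and a nitrogen with one hydrogen link C5 to a central carbon, which also holds a double bond to an imine nitrogen with one hydrogen. The third neighbour of that carbon is N8, and N8 is joined by a double bond to N1, which closes the chain with one hydrogen of its own. Two hydrogens move from the alcohol end to the nitrogen-nitrogen double bond. C5-H5 breaks and N8-H5 forms; O2-H2 breaks and N1-H2 forms. C5-O2 rises to a double bond, and N8-N1 drops to a single bond. The atoms C5, H5, N8, N1, H2 and O2 form a ring of six at the saddle point. The product, `[H]/N=C(\NC[CH:5]=[O:2])[NH:8][NH2:1]`, has an aldehyde where the alcohol was and a hydrazine unit where the diazene was: N8 now has one hydrogen and N1 has two. In effect the molecule oxidises its own alcohol and reduces its own nitrogen-nitrogen double bond. The imine nitrogen, the linking nitrogen and the methylene group beside C5 are drawn with the same bonds on both sides. And the double hydrogen transfer? The second reaction's barrier in kcal/mol: electronic energy 38.5; with zero-point energy 34.3; enthalpy 33.6; free energy (harmonic, 1 atm) 35.0; free energy (low modes after Grimme, 1 M) 35.1. From 1 atm to 1 M neither free-energy barrier moves: in each reaction one species becomes one saddle point. Apart from the standard state, the last step moves the first reaction's barrier by about 0.0 and the second's by about +0.1 kcal/mol: the low modes' treatment after Grimme.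

Set side by side, one or more of the bonds that form or break in the second reaction end at a hydrogen atom, in the first reaction none does; both start from one molecule and end as one. The drawings show much else that separates them. The first reaction moves a carbon group across one carbon-carbon bond and changes the skeleton; the second reaction leaves the chain of heavy atoms in its order and moves two hydrogens across it. The first passes through a ring of three built from carbon atoms alone, the second through a ring of six that holds carbon, oxygen, two nitrogens and two hydrogens. The first reactant is drawn with formal charges that vanish, the second is drawn neutral on both sides. Both turn one double bond into a single bond and one single bond into a double bond, and both keep every atom in one molecule.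

For the cyanomethyl shift and the double hydrogen transfer, in electronic energy and in free energy (low modes after Grimme, 1 M) alike the two barriers lie within 1.0 kcal/mol of each other. Between the hydrogen transfer and the carbon shift, adding zero-point energy moves the second reaction's barrier by -4.2 and the first reaction's by -2.1 kcal/mol: the second reaction's step is the lower by 2.1 kcal/mol. Counting the bonds to hydrogen off the drawings gives eight for each reactant, and above 2,500 cm-1 the first reaction has eight modes in the reactant and eight at the saddle point, the second eight and six; in both the first count equals the number of bonds to hydrogen atoms. C5-H5 and O2-H2 are the two bonds to hydrogen that break, and the modes above 2,500 cm-1 move the first reaction's barrier by +0.4 and the second's by -9.4 kcal/mol: the second reaction's part is the lower by 9.8 kcal/mol; all other modes together move the first's by -2.5 and the second's by +5.2 kcal/mol. As in 79 of 100 pairs of this kind, the reaction with a hydrogen among the atoms whose bonds form or break has the lower zero-point step. The modes above 2,500 cm-1 are the stretches of the bonds to hydrogen; in the second reaction the two bonds to hydrogen that break have no such stretch at the saddle point, and these stretches' zero-point energy comes off the barrier. For the cyanomethyl shift, among the 665 reactions from one molecule with no hydrogen among the atoms whose bonds form or break, whose changing bonds close a ring of three, the zero-point step has a median of -1.8 and its first and last tenth at -2.6 and -1.0 kcal/mol: the first reaction's, -2.1 kcal/mol, lies between these two tenths. Likewise for the double hydrogen transfer, among the 1,084 reactions from one molecule with a hydrogen among the atoms whose bonds form or break, whose changing bonds close a ring of six, the zero-point step has a median of -3.9 and its first and last tenth at -5.4 and -2.1 kcal/mol: the second reaction's, -4.2 kcal/mol, lies between these two tenths.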